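Two bonds have to be made in `[CH2:7]=[NH+:3][CH2-:8].O=[N+]([O-])c1cccc(C[C:5]#[CH:6])c1>>O=[N+]([O-])c1cccc(C[C:5]2=[CH:6][CH2:7][NH:3][CH2:8]2)c1`: C7-C6 and C8-C5, both between carbon atoms. No bond is drawn as broken. C7-N3 drops to a single bond, and C6-C5 goes from a triple bond to a double bond. The step drawn here, read from left to right, is a 1,3-dipolar cycloaddition of an azomethine ylide to an alkyne.

The azomethine ylide is a chain of three heavy atoms, C7, N3 and C8. C7 is doubly bonded to N3, N3 bears a hydrogen and the formal positive charge, and C8, singly bonded to N3, bears the formal negative charge. The alkyne is terminal: C6 bears a hydrogen, and C5 bears a methylene group that leads to a benzene ring with a nitro group in the meta position. The ends of the chain pair with the two alkyne carbons, C7 with C6 and C8 with C5, so a ring of five atoms closes: C5, C6, C7, N3 and C8. In the drawn ring, C5 and C6 share the double bond, N3 bears its hydrogen and no formal charge, and C7 and C8 are methylene carbons. The methylene group on C5, the benzene ring and the nitro group appear on both sides of the arrow unchanged.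

Energies and bond orders enter from here on. Unless the sentence names something else, read every energy as electronic energy at B3LYP-D3(BJ)/def2-SVP in the gas phase and every barrier as measured from the complex of the two partners. Bond orders are Wiberg bond orders in the IAO basis.

Where on the path does the transition state lie? The transition state lies at 29% of the stretch of the path in which the bonds change. How high is it? The calculation finds a barrier that comes to 6.4 kcal/mol above the complex of the two partners, in electronic energy at B3LYP-D3(BJ)/def2-SVP in the gas phase. Beside it stands a barrier that comes to 6.6 kcal/mol above the complex of the two partners, in electronic energy at ωB97M-V/def2-TZVP//B3LYP-D3(BJ)/def2-SVP in the gas phase.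

The atoms to watch now are C7 with C6 and C8 with C5. 29% into the stretch of the path in which the bonds change, the electronic energy at B3LYP-D3(BJ)/def2-SVP in the gas phase stands at 6.4 kcal/mol above the complex of the two partners; C7-C6 is 2.43 Å long (bond order 0.24), C8-C5 is 2.54 Å long (0.21). Is the transition state early or late? Early or late is judged here by the bond orders: on average the two forming bonds have come 22% of their way at the transition state (early under 40%, late over 60%), which makes it early; the place on the way, in per cent of the stretch, is a second measure. The path runs in one stage.

C7-C6 and C8-C5 are again the bonds to read. 97% into the stretch of the path in which the bonds change, the electronic energy at B3LYP-D3(BJ)/def2-SVP in the gas phase stands at 59.2 kcal/mol below the complex of the two partners; C7-C6 is 1.61 Å long (bond order 0.96), C8-C5 is 1.66 Å long (0.93). At 97% of that stretch the path is not yet at its end: the energy there lies 14.5 kcal/mol above the minimum at the product end of the path. The step carries a -73.7 kcal/mol reaction energy between the minima at the two ends of the path, in electronic energy at B3LYP-D3(BJ)/def2-SVP in the gas phase.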